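How high is the barrier of the step `FC(F)(F)[C:8]([CH:4]=[CH2:1])=[CH2:3].C[C:6](C)=[CH:7]C(=O)C(F)(F)F>>C[C:6]1(C)[CH2:1][CH:4]=[C:8](C(F)(F)F)[CH2:3][C@@H:7]1C(=O)C(F)(F)F`, and how does that figure depend on the kind of energy and the level of theory?

In the diene `[CH2:1]=[CH:4][C:8](=[CH2:3])C(F)(F)F`, the trifluoromethyl group sits on C8, between C3 and C4, and C1 and C3 are the two methylene ends. In the dienophile `C[C:6](C)=[CH:7]C(=O)C(F)(F)F`, two methyl groups sit on C6 and the trifluoroacetyl group sits on C7. C1-C6 and C3-C7 form. C4-C8 rises to a double bond, while C1-C4, C8-C3 and C6-C7 drop to single bonds. C1, C4, C8, C3, C7 and C6 then make up the six-membered ring of `CC1(C)CC=C(C(F)(F)F)C[C@@H]1C(=O)C(F)(F)F`. The step drawn here, read from left to right, is a Diels-Alder reaction. The transition state treated here is the endo one.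

The forecaster reasoned that the trifluoroacetyl group on C7 would strongly activate the dienophile. It thought that the trifluoromethyl group on C8 would leave the frontier orbital match only moderate. The forecaster expected the two methyl groups on C6 to burden the forming C1-C6 bond, and it judged that the barrier would exceed that of a simple activated cycloaddition. The forecaster reasoned that turning two pi bonds into two sigma bonds would release much energy. It expected the new quaternary carbon and the lost carbonyl conjugation to moderate that release.

Energies are given in electronic energy at ωB97M-V/def2-TZVP//B3LYP-D3(BJ)/def2-SVP in the gas phase and a barrier is counted from the separated molecules, unless something else is named. The calculation arrives at a 19.5 kcal/mol barrier at ωB97M-V/def2-TZVP//B3LYP-D3(BJ)/def2-SVP in the gas phase, in electronic energy, above the separated molecules. For this barrier, the blind forecast of 22.0 kcal/mol for the barrier in electronic energy above the separated molecules at ωB97M-V/def2-TZVP//B3LYP-D3(BJ)/def2-SVP in the gas phase was 2.5 kcal/mol too high.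

The kinds of energy come next, starting with a 21.4 kcal/mol barrier at ωB97M-V/def2-TZVP//B3LYP-D3(BJ)/def2-SVP in the gas phase, in electronic energy with zero-point energy, above the separated molecules. Enthalpy gives a 20.5 kcal/mol barrier at ωB97M-V/def2-TZVP//B3LYP-D3(BJ)/def2-SVP in the gas phase, in enthalpy, above the separated molecules. Free energy brings a 36.1 kcal/mol barrier at ωB97M-V/def2-TZVP//B3LYP-D3(BJ)/def2-SVP in the gas phase, in free energy (harmonic, 1 atm), above the separated molecules. The treatment of the low modes turns this into a 36.8 kcal/mol barrier at ωB97M-V/def2-TZVP//B3LYP-D3(BJ)/def2-SVP in the gas phase, in free energy (low modes after Grimme, 1 atm), above the separated molecules.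

The standard state of a dissolved species is the reference concentration to which its free energy is referred, in place of a reference pressure. Referred to that concentration, the harmonic free energy gives a 34.3 kcal/mol barrier at ωB97M-V/def2-TZVP//B3LYP-D3(BJ)/def2-SVP in the gas phase, in free energy (harmonic, 1 M), above the separated molecules. The low-mode treatment then yields a 34.9 kcal/mol barrier at ωB97M-V/def2-TZVP//B3LYP-D3(BJ)/def2-SVP in the gas phase, in free energy (low modes after Grimme, 1 M), above the separated molecules.

What remains is the level of theory, on unchanged geometries. With the saddle point and the minima on both sides kept as optimised at B3LYP-D3(BJ)/def2-SVP, the barrier in electronic energy above the separated molecules in the gas phase comes to 12.1 kcal/mol at B3LYP-D3(BJ)/def2-SVP, 19.5 kcal/mol at M06-2X/def2-TZVP, 15.3 kcal/mol at PBE0-D3(BJ)/def2-TZVP, 16.4 kcal/mol at ωB97X-D/def2-SVP and 19.5 kcal/mol at ωB97M-V/def2-TZVP. Set against the level of the geometries, going from B3LYP-D3(BJ)/def2-SVP to M06-2X/def2-TZVP//B3LYP-D3(BJ)/def2-SVP, in electronic energy in the gas phase, raises the barrier, counted from the separated molecules, by 7.4 kcal/mol. In the same comparison, going from B3LYP-D3(BJ)/def2-SVP to PBE0-D3(BJ)/def2-TZVP//B3LYP-D3(BJ)/def2-SVP, in electronic energy in the gas phase, raises the barrier, counted from the separated molecules, by 3.2 kcal/mol. Finally, going from B3LYP-D3(BJ)/def2-SVP to ωB97X-D/def2-SVP//B3LYP-D3(BJ)/def2-SVP, in electronic energy in the gas phase, raises the barrier, counted from the separated molecules, by 4.3 kcal/mol.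

The path ends with a -41.7 kcal/mol reaction energy at ωB97M-V/def2-TZVP//B3LYP-D3(BJ)/def2-SVP in the gas phase, in electronic energy, between the minima at the two ends of the path. The geometry optimisation itself has a -37.5 kcal/mol reaction energy at B3LYP-D3(BJ)/def2-SVP in the gas phase, in electronic energy, between the minima at the two ends of the path. The step has a -44.8 kcal/mol reaction energy at ωB97M-V/def2-TZVP//B3LYP-D3(BJ)/def2-SVP in the gas phase, in electronic energy, between the separate, relaxed molecules of the two sides. The blind forecast of -28.0 kcal/mol for the reaction energy in electronic energy between the separate, relaxed molecules of the two sides at ωB97M-V/def2-TZVP//B3LYP-D3(BJ)/def2-SVP in the gas phase was 16.8 kcal/mol too high.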